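`O=[C:8]1[CH2:3][CH2:9][N:1]1c1ccccc1Cl`

Four bonds have to change, C3-C8, C9-N1, C3-C9 and N1-C8, and all four belong to the reaction `O=[C:8]1[CH2:3][CH2:9][N:1]1c1ccccc1Cl>>O=[C:8]=[N:1]c1ccccc1Cl.[CH2:3]=[CH2:9]`. On the left stands the reactant `O=[C:8]1[CH2:3][CH2:9][N:1]1c1ccccc1Cl`, a beta-lactam whose four-membered ring is made of N1, C8, C3 and C9. C8 is the carbonyl carbon, C3 and C9 are the two methylene carbons, and N1 is the ring nitrogen. Outside the ring, N1 carries an aryl group, and this group bears a chlorine on the carbon next to the one attached to N1.

Walking round the ring gives its connections: C8 is bonded to N1 and C3, C3 to C8 and C9, and C9 to C3 and N1. Every one of these ring bonds is involved in the reaction. C3-C8 breaks. C9-N1 breaks. These two bonds share no atom, and losing both divides the ring into two pieces. The two remaining ring bonds also share no atom. C3-C9 rises to a double bond, and N1-C8 rises to a double bond. No bond appears between atoms that are unconnected in the reactant.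

The two pieces can now be read off the right side. C3 and C9, each with its two hydrogens, make up ethylene, `C=C`. N1 and C8 stay with the aryl group and the carbonyl oxygen as the aryl isocyanate `O=[C:8]=[N:1]c1ccccc1Cl`, where C8 has a double bond to N1 and a double bond to oxygen. The aryl ring and its chlorine are the same on both sides, and no atom carries a formal charge on either side. One molecule gives two, and the equation read backward is the addition of ethylene across the carbon-nitrogen double bond of the isocyanate. What does it cost to reach the saddle point between the ring and the two fragments?

Energies are electronic, at B3LYP-D3(BJ)/def2-SVP; the barrier is counted from the minimum at the reactant end of the path; each number in a solvent rests on single points at the gas-phase geometries and is set against the gas phase; 0.5 kcal/mol or less counts as about the same. The calculation gives a barrier of 55.5 kcal/mol in the gas phase. In acetonitrile the conductor-like model raises the barrier by 0.1 kcal/mol and SMD raises it by 0.5 kcal/mol: both count as about the same as in the gas phase. In toluene the conductor-like model leaves the barrier unchanged to the tenth of a kcal/mol and SMD raises it by 0.7 kcal/mol: the first counts as about the same as in the gas phase. In the conductor-like model the barrier comes out about the same in acetonitrile and in toluene: 0.1 kcal/mol apart. By charge is meant the IAO charge. The labelled atoms are N1, C3, C8 and C9 of the drawn lactam ring: C3-C8 and C9-N1 break, C3-C9 rises to a double bond, and N1-C8 rises to a double bond. At the transition state the labelled atoms bear 0.27 e more charge, signs aside, than at the reactant end of the path. Of every 100 of the 2,962 steps computed alike whose labelled atoms bear over 0.10 e more charge, signs aside, at the transition state, acetonitrile in the conductor-like model lowers the barrier in 71, leaves it about the same in 20 and raises it in 9: this step is one of the 20 with about the same barrier; in SMD acetonitrile leaves this step's barrier about the same.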